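Read as drawn, the reactant `N[O:7]/[CH:3]=[C:6](/N)[CH:9]=O` is an alkene whose two carbons, C3 and C6, each carry a heteroatom. C3 bears a hydrogen and the oxygen O7, which in turn carries an amino group. C6 bears an amino group of its own and the formyl carbon C9. The products are `N[C:6]#[CH:3]` and `N[O:7][CH:9]=O`. Setting the two sides next to each other gives the list of changes. C9-O7 forms. C6-C9 breaks. C3-O7 breaks. The link between C3 and C6, drawn double in the reactant, is drawn triple in the product. The four atoms C3, C6, C9 and O7 make up a ring of four at the transition state, and the formyl group is bonded to carbon on one side of the equation and to oxygen on the other.

What would one expect from the structures alone? The forecaster reasoned that the amino group on C6 and the formyl group stabilise the reactant by conjugation, and that this stabilisation would have to be given up at the saddle point. It reasoned that a four-centre shift with no migrating hydrogen should be costly, and it guessed the barrier on that ground. The forecaster pictured the lone pairs on O7 attacking C9, so that C9 would become partly tetrahedral while the bond from C6 to C9 would still keep a fair share of its bonding. It therefore expected the new carbon-oxygen contact to be comparatively short and the carbon-carbon bond to be stretched. The forecaster concluded that C9-O7 would be further along than C6-C9.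

The geometry of the saddle point comes next. The calculation gives lengths of 1.58 Å for C9-O7 and 1.82 Å for C6-C9 and 2.02 Å for C3-O7 at the transition state. For the forming bond, the forecast of 1.80 Å for C9-O7 came out 0.22 Å too long. For the breaking carbon-carbon bond, the forecast of 1.90 Å for C6-C9 came out 0.08 Å too long, which counts as a hit.

Distances alone leave open how much of each bond is present, and for that question bond orders are needed: bond orders are Wiberg bond orders in the IAO basis and charges are IAO charges, at B3LYP-D3(BJ)/def2-SVP on the data set's geometries. On the forming bond, the calculation finds that C9-O7 stands at 60% of its change in bond order at the transition state. On the two breaking bonds, C6-C9 stands at 51% of its change in bond order, and C3-O7 stands at 72% of its change in bond order. Between the two breaking bonds the calculation does give a ranking: C3-O7 is further along than C6-C9 at the transition state. On the pair that the forecaster ranked: the blind forecast that C9-O7 would be further along than C6-C9 at the transition state has the numbers leaning in its favour: they put C9-O7 ahead, though not by enough on every measure for a firm call. The alkene link itself shows a C6-C3 bond order of 2.05 at the transition state. Over the ring as a whole, the three forming and breaking bonds have made 61% of their change in bond order on average, and the saddle point is late.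

How is charge spread over the ring at this point? The calculation puts C9 with a charge of 0.34 e at the transition state and O7 with a charge of -0.31 e.

Only now does the question of height arise, and it needs a convention: energies are given in electronic energy at B3LYP-D3/TZVP in the gas phase, unless something else is named, and a barrier is counted from the reactant as the data set optimised it on its own. The energies are the RGD1 data set's own, at B3LYP-D3/TZVP; the set assigned the saddle point to this reaction with a trained classifier and reports no path followed from it at a DFT level; bond orders and charges are ours, at B3LYP-D3(BJ)/def2-SVP on the data set's geometries. What is shown is thus bounded by that statement of provenance. The calculation gives a barrier of 73.6 kcal/mol in electronic energy at B3LYP-D3/TZVP in the gas phase (above the reactant as the data set optimised it on its own). On this quantity, the blind forecast of 42.0 kcal/mol for the barrier in electronic energy at B3LYP-D3/TZVP in the gas phase (above the reactant as the data set optimised it on its own) came out 31.6 kcal/mol too low. Comparing the two sides, the calculation gives a reaction energy of 30.1 kcal/mol in electronic energy at B3LYP-D3/TZVP in the gas phase (between the molecules of the two sides, each as the data set optimised it on its own). For the back reaction, in which the two products recombine, the calculation gives a 43.5 kcal/mol reverse barrier in electronic energy at B3LYP-D3/TZVP in the gas phase (above the separate products, each as the data set optimised it on its own).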